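`COC(=O)[C@:1]12O[C@H:7]([CH:4]=[CH:8]1)[C:3](C(F)(F)F)=[C:5]2C(F)(F)F`

How high is the barrier of this step, and which of its numbers should I quote?

Start with the drawing. C1 carries the ester group and is bonded to the bridging oxygen, to C5 and to C8. C7 carries a hydrogen and is bonded to the same oxygen, to C3 and to C4. C3 and C5 each carry a trifluoromethyl group and are joined by a double bond. C4 and C8 are joined by another double bond, and each carries one hydrogen.

The step as drawn is `COC(=O)[C@:1]12O[C@H:7]([CH:4]=[CH:8]1)[C:3](C(F)(F)F)=[C:5]2C(F)(F)F>>COC(=O)[c:1]1o[cH:7][c:3](C(F)(F)F)[c:5]1C(F)(F)F.[CH:8]#[CH:4]`. As drawn, from left to right, this step is a retro-Diels-Alder loss of an alkyne from a 7-oxanorbornadiene to a furan. C1-C8 and C7-C4 break, C4 and C8 leave as the alkyne, and C1, C5, C3, C7 and the oxygen remain as the furan ring.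

What should that cost? The forecaster reasoned that the two single bonds given up were worth more than the gain at the new triple bond. It reasoned that the alkyne would leave as a small, high-energy molecule with no substituent. The forecaster concluded that the step should be uphill, since the reverse cycloaddition of a furan onto a simple alkyne should release energy. The forecaster expected the oxygen bridge and the electron-withdrawing groups to make the loss easier. It reasoned that an unactivated alkyne would still need a lot of bond stretching.

Here is the answer to your question: one saddle point carries several correct numbers, and each must name its kind of energy. First the convention: barriers are counted from the reactant at its lowest located minimum; unless something else is named they are given in electronic energy, in the gas phase, at ωB97M-V/def2-TZVP//B3LYP-D3(BJ)/def2-SVP. On that footing the calculation finds a 39.6 kcal/mol barrier in electronic energy above the reactant at its lowest located minimum at ωB97M-V/def2-TZVP//B3LYP-D3(BJ)/def2-SVP in the gas phase. The blind forecast of 31.0 kcal/mol for the barrier in electronic energy above the reactant at its lowest located minimum at ωB97M-V/def2-TZVP//B3LYP-D3(BJ)/def2-SVP in the gas phase came out 8.6 kcal/mol too low.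

Now we go through the kinds of energy. Zero-point energy is the vibrational energy that a molecule keeps even at its lowest vibrational level. Counting that term gives a 36.6 kcal/mol barrier in electronic energy with zero-point energy above the reactant at its lowest located minimum at ωB97M-V/def2-TZVP//B3LYP-D3(BJ)/def2-SVP in the gas phase. Enthalpy is the next kind, with a 37.2 kcal/mol barrier in enthalpy above the reactant at its lowest located minimum at ωB97M-V/def2-TZVP//B3LYP-D3(BJ)/def2-SVP in the gas phase. Free energy comes after it, with a 36.5 kcal/mol barrier in free energy (harmonic, 1 atm) above the reactant at its lowest located minimum at ωB97M-V/def2-TZVP//B3LYP-D3(BJ)/def2-SVP in the gas phase. The other standard state shows a 36.5 kcal/mol barrier in free energy (harmonic, 1 M) above the reactant at its lowest located minimum at ωB97M-V/def2-TZVP//B3LYP-D3(BJ)/def2-SVP in the gas phase. The treatment of the low modes comes next, in a 36.3 kcal/mol barrier in free energy (low modes after Grimme, 1 atm) above the reactant at its lowest located minimum at ωB97M-V/def2-TZVP//B3LYP-D3(BJ)/def2-SVP in the gas phase. Its other standard state has a 36.3 kcal/mol barrier in free energy (low modes after Grimme, 1 M) above the reactant at its lowest located minimum at ωB97M-V/def2-TZVP//B3LYP-D3(BJ)/def2-SVP in the gas phase.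

That leaves where the step leads. The path ends with a reaction energy in electronic energy between the minima at the two ends of the path at ωB97M-V/def2-TZVP//B3LYP-D3(BJ)/def2-SVP in the gas phase that comes to 11.0 kcal/mol. The path also has a reaction energy in electronic energy between the minima at the two ends of the path at B3LYP-D3(BJ)/def2-SVP in the gas phase that comes to 7.3 kcal/mol. The products have a reaction energy in electronic energy between the separate, relaxed molecules of the two sides at ωB97M-V/def2-TZVP//B3LYP-D3(BJ)/def2-SVP in the gas phase that comes to 15.5 kcal/mol. The blind forecast of 10.0 kcal/mol for the reaction energy in electronic energy between the separate, relaxed molecules of the two sides at ωB97M-V/def2-TZVP//B3LYP-D3(BJ)/def2-SVP in the gas phase came out 5.5 kcal/mol too low.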